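The step on my desk runs `CCC[C@@H]1C[C@H:8]2[CH:3]=[N:1][C@@H:2]1[N:4]=[N:6]2>>CCC[C@@H]1C[CH:8]=[CH:3][N:1]=[CH:2]1.[N:6]#[N:4]`. Reading the left side, the two bridgehead carbons are C8 and C2, each carrying one hydrogen. C8 is bonded to N6, to C3 and to a ring methylene. C2 is bonded to N4, to N1 and to the ring carbon that bears the propyl group. That propyl group is the only substituent, and it stands next to C2; the methylene links its carbon to C8. Three bridges of two atoms each join C8 and C2: the doubly bonded pair N6 and N4, the doubly bonded pair C3 and N1, and the pair of ring carbons. So every ring in the cage has six atoms.

As drawn, from left to right, this step is a retro-Diels-Alder loss of dinitrogen from the bicyclic adduct of an azine and an alkene.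

Comparing the two sides of the drawing, C8-N6 breaks and N4-C2 breaks. N6-N4 becomes the triple bond of dinitrogen. C8-C3 rises to a double bond, C2-N1 rises to a double bond, and N1-C3 drops to a single bond. What stays behind is one six-membered ring that still carries the propyl group, `CCC[C@H]1C=NC=CC1`, beside `N#N`.

How high is the saddle point on the way from the cage to these products? How far does that number differ from one level to another? And what does each level give for the whole step?

The saddle point and the minima on both sides were optimised at B3LYP-D3(BJ)/def2-SVP in gas phase, and every other level below is a single point on those geometries. Unless something else is named, an energy here is an electronic energy at B3LYP-D3(BJ)/def2-SVP in the gas phase, and a barrier is counted from the reactant at its lowest located minimum.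

I go through the other levels in turn, one basis set after another within each functional. Going from B3LYP-D3(BJ)/def2-SVP to B3LYP-D3(BJ)/def2-TZVP//B3LYP-D3(BJ)/def2-SVP, in electronic energy in the gas phase, lowers the barrier, counted from the reactant at its lowest located minimum, by 1.3 kcal/mol. Next in line, going from B3LYP-D3(BJ)/def2-SVP to M06-2X/6-31G(d)//B3LYP-D3(BJ)/def2-SVP, in electronic energy in the gas phase, raises the barrier, counted from the reactant at its lowest located minimum, by 2.9 kcal/mol. In the same way, going from B3LYP-D3(BJ)/def2-SVP to M06-2X/def2-TZVP//B3LYP-D3(BJ)/def2-SVP, in electronic energy in the gas phase, raises the barrier, counted from the reactant at its lowest located minimum, by 2.1 kcal/mol. Last, going from B3LYP-D3(BJ)/def2-SVP to PBE0-D3(BJ)/def2-SVP//B3LYP-D3(BJ)/def2-SVP, in electronic energy in the gas phase, raises the barrier, counted from the reactant at its lowest located minimum, by 3.7 kcal/mol.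

With the shifts in hand, the barriers themselves come in the same order. With the saddle point and the minima on both sides kept as optimised at B3LYP-D3(BJ)/def2-SVP, the barrier in electronic energy above the reactant at its lowest located minimum in the gas phase comes to 7.7 kcal/mol at B3LYP-D3(BJ)/def2-SVP, 6.5 kcal/mol at B3LYP-D3(BJ)/def2-TZVP, 10.7 kcal/mol at M06-2X/6-31G(d), 9.9 kcal/mol at M06-2X/def2-TZVP and 11.4 kcal/mol at PBE0-D3(BJ)/def2-SVP.

Now the whole step, from the cage to the ring and dinitrogen. The calculation has a reaction energy in electronic energy between the separate, relaxed molecules of the two sides at B3LYP-D3(BJ)/def2-SVP in the gas phase that comes to -29.6 kcal/mol. Next stands a reaction energy in electronic energy between the separate, relaxed molecules of the two sides at B3LYP-D3(BJ)/def2-TZVP//B3LYP-D3(BJ)/def2-SVP in the gas phase that comes to -35.3 kcal/mol. Then comes a reaction energy in electronic energy between the separate, relaxed molecules of the two sides at M06-2X/6-31G(d)//B3LYP-D3(BJ)/def2-SVP in the gas phase that comes to -28.5 kcal/mol. Beside it stands a reaction energy in electronic energy between the separate, relaxed molecules of the two sides at M06-2X/def2-TZVP//B3LYP-D3(BJ)/def2-SVP in the gas phase that comes to -34.7 kcal/mol. The last of the set is a reaction energy in electronic energy between the separate, relaxed molecules of the two sides at PBE0-D3(BJ)/def2-SVP//B3LYP-D3(BJ)/def2-SVP in the gas phase that comes to -21.5 kcal/mol.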